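The groups around the reacting atoms can be read from the drawn reaction, `N(C[CH:3]=[CH2:7])(c1[c:4][nH]nc1C(Nc1ccc(F)cc1)=O)C(=O)C>>N1(C[CH:3][CH2:7][c:4]2c1c(n[nH]2)C(=O)Nc1ccc(F)cc1)C(=O)C`. C4 is a carbon of the pyrazole ring that bears no hydrogen and carries the unpaired electron. One of its neighbours is the ring nitrogen with its hydrogen; the other is a ring carbon holding an amide nitrogen. That nitrogen bears an acetyl group and the allyl group. The next ring carbon along holds a carboxamide group, whose nitrogen carries a para-fluorophenyl ring. C3 and C7 are the alkene carbons of the allyl group: C7 is the terminal methylene, and C3 carries the methylene bound to nitrogen. One new bond, C7-C4, forms. C7-C3 becomes single, and in the product C3 bears the unpaired electron. In kind, the step is an attack of an aryl radical on an allyl group that closes a six-membered ring. How close do C7 and C4 stand at the saddle point? How much length has the alkene bond C7-C3 gained there? The new bond stands at C7-C4 measuring 2.39 Å in the transition state, against C7-C4 measuring 1.49 Å at the product end. The alkene bond shows a C7-C3 distance of 1.32 Å in the path's first minimum, C7-C3 measuring 1.34 Å at the saddle point and C7-C3 measuring 1.50 Å at the path's product end. Two questions remain: how large is the barrier, and where does the step finish? Energies and coordinates were obtained with OrbMol v2, a neural network potential. For the answers, barriers count from the minimum at the start of the path, in gas-phase electronic energy. The ring closure has a barrier of 2.3 kcal/mol. The balance of the step is a reaction energy of -44.0 kcal/mol, between the minima at either end. The path was followed from one starting conformer. The potential mimics ωB97M-V/def2-TZVPD.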